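Let us put the step on the board and read it slowly: `COc1ccc([C:2]#[CH:4])cc1.C1CO[BH:9]O1>>COc1ccc([C:2](=[CH2:4])[B:9]2OCCO2)cc1`. C2 carries the aryl ring, and that ring has a methoxy group para to the alkyne. C4, at the end of the alkyne, carries one hydrogen. B9 sits in a five-membered ring between two oxygens, and it also carries H9. On the right, B9 stands on C2 and the former H9 stands on C4. So C2-B9 forms, C4-H9 forms and B9-H9 breaks, and C2-C4 is drawn triple on the left and double on the right. As drawn, from left to right, this step is a hydroboration of an alkyne by a free monomeric borane, boron and hydrogen adding to one side over four centres.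

We have one set of structures for this step. The saddle point and the minima on both sides were optimised at B3LYP-D3(BJ)/def2-SVP, and every other level we write down is a single point on those geometries. So here are our questions. How high is this saddle point at each level? What reaction energy goes with each level? And how far does each barrier lie from the number at the geometry's own level?

Unless something else is named, barriers are counted from the separated molecules and given in electronic energy, in the gas phase, at B3LYP-D3(BJ)/def2-SVP. We start with the column of barriers. Level after level on the same structures (the saddle point and the minima on both sides, from B3LYP-D3(BJ)/def2-SVP), the barrier in electronic energy above the separated molecules in the gas phase reads 30.2 kcal/mol at B3LYP-D3(BJ)/def2-SVP, 39.1 kcal/mol at B3LYP/6-31G(d), 36.9 kcal/mol at B3LYP/def2-SVP, 31.3 kcal/mol at M06-2X/6-31G(d), 33.4 kcal/mol at ωB97X-D/6-311+G(d,p) and 34.1 kcal/mol at ωB97X-D/def2-TZVP.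

Now the column of reaction energies, a separate matter from the saddle point. At the top we write a reaction energy that comes to -50.1 kcal/mol in electronic energy between the separate, relaxed molecules of the two sides at B3LYP-D3(BJ)/def2-SVP in the gas phase. Below that stands a reaction energy that comes to -44.6 kcal/mol in electronic energy between the separate, relaxed molecules of the two sides at B3LYP/6-31G(d)//B3LYP-D3(BJ)/def2-SVP in the gas phase. The next entry is a reaction energy that comes to -44.5 kcal/mol in electronic energy between the separate, relaxed molecules of the two sides at B3LYP/def2-SVP//B3LYP-D3(BJ)/def2-SVP in the gas phase. Then comes a reaction energy that comes to -49.1 kcal/mol in electronic energy between the separate, relaxed molecules of the two sides at M06-2X/6-31G(d)//B3LYP-D3(BJ)/def2-SVP in the gas phase. The entry after it is a reaction energy that comes to -48.3 kcal/mol in electronic energy between the separate, relaxed molecules of the two sides at ωB97X-D/6-311+G(d,p)//B3LYP-D3(BJ)/def2-SVP in the gas phase. We close the column with a reaction energy that comes to -47.3 kcal/mol in electronic energy between the separate, relaxed molecules of the two sides at ωB97X-D/def2-TZVP//B3LYP-D3(BJ)/def2-SVP in the gas phase.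

That leaves our third question, and we take the levels in the same order as before. To begin, going from B3LYP-D3(BJ)/def2-SVP to B3LYP/6-31G(d)//B3LYP-D3(BJ)/def2-SVP, in electronic energy in the gas phase, raises the barrier, counted from the separated molecules, by 8.9 kcal/mol. Second on our list, going from B3LYP-D3(BJ)/def2-SVP to B3LYP/def2-SVP//B3LYP-D3(BJ)/def2-SVP, in electronic energy in the gas phase, raises the barrier, counted from the separated molecules, by 6.7 kcal/mol. Third, going from B3LYP-D3(BJ)/def2-SVP to M06-2X/6-31G(d)//B3LYP-D3(BJ)/def2-SVP, in electronic energy in the gas phase, raises the barrier, counted from the separated molecules, by 1.1 kcal/mol. Fourth, going from B3LYP-D3(BJ)/def2-SVP to ωB97X-D/6-311+G(d,p)//B3LYP-D3(BJ)/def2-SVP, in electronic energy in the gas phase, raises the barrier, counted from the separated molecules, by 3.2 kcal/mol. And to close the list, going from B3LYP-D3(BJ)/def2-SVP to ωB97X-D/def2-TZVP//B3LYP-D3(BJ)/def2-SVP, in electronic energy in the gas phase, raises the barrier, counted from the separated molecules, by 3.9 kcal/mol.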